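`O=[C:5]=[C:8](Cl)Cl.FC(F)(F)[C:1]#[C:3]Cc1ccccc1`

Two bonds have to be made, C8-C3 and C5-C1, and none has to be broken outright. The reaction as drawn is `O=[C:5]=[C:8](Cl)Cl.FC(F)(F)[C:1]#[C:3]Cc1ccccc1>>O=[C:5]1[C:8](Cl)(Cl)[C:3](Cc2ccccc2)=[C:1]1C(F)(F)F`. As drawn, from left to right, this step is a [2+2] cycloaddition of a ketene with an alkyne to a cyclobutenone. Here partner A is `O=[C:5]=[C:8](Cl)Cl`, which bears C5 and C8, and partner B is `FC(F)(F)[C:1]#[C:3]Cc1ccccc1`, which bears C1 and C3. C8-C5, drawn double in partner A, is single in the ring, and C1-C3, drawn triple in partner B, is double there.

What sits on the reacting atoms? C5 carries the oxygen and C8 carries two chlorines. C1 bears the trifluoromethyl group and C3 the benzyl group. Each new bond joins one atom of partner A to one atom of partner B: C8 goes to C3, and C5 goes to C1. The product holds a four-membered ring.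

That leaves several things to be established. Do both bonds grow at one pace? Is there an intermediate between the making of one and the making of the other? Which partner gives electrons? How high is the climb, and where does the step end?

Geometry comes first. The optimised structure of the saddle point has lengths of 2.89 Å for C8-C3 and 1.85 Å for C5-C1 at the transition state. The finished ring has C8-C3 measuring 1.53 Å at the product end of the path and C5-C1 measuring 1.49 Å.

Lengths alone leave open how much bonding is present, and that calls for a definition: by bond order is meant the Wiberg bond order in the IAO basis, by charge the IAO charge, at B3LYP-D3(BJ)/def2-SVP. The saddle point carries a bond order of 0.08 for C8-C3 at the transition state and a bond order of 0.43 for C5-C1. How much of the whole change does that represent? C8-C3 has covered 9% of the way to its product bond order, and C5-C1 has covered 43% of the way to its product bond order. The same structure has a synchronicity of 0.33 at the transition state. Which of the two bonds moves first along the path? Along the path C5-C1 changes before C8-C3. Does an intermediate separate them, and where does the saddle point lie? The path runs in two stages through a single transition state, with no minimum between them, and the saddle point is early.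

Now the electrons. Partner B has given up 0.24 e of charge at the transition state, and partner A has taken up 0.24 e of charge at the transition state. What happens at C5, the atom of partner A that bonds to C1? The calculation has a charge of 0.42 e on C5 at the reactant end of the path and a charge of 0.32 e on C5 at the transition state.

Only now does the energy come in. The level is ωB97M-V/def2-TZVP//B3LYP-D3(BJ)/def2-SVP in the gas phase, the energies are given in electronic energy and a barrier is counted from the complex of the two partners, unless something else is named. How much hangs on the choice of method? Across the methods tried, the barrier in electronic energy above the complex of the two partners in the gas phase, always with the saddle point and the minima on both sides as optimised at B3LYP-D3(BJ)/def2-SVP, comes to 18.9 kcal/mol at B3LYP-D3(BJ)/def2-SVP, 17.5 kcal/mol at B3LYP/6-31G(d), 23.1 kcal/mol at M06-2X/def2-TZVP, 16.0 kcal/mol at PBE0-D3(BJ)/def2-SVP and 22.7 kcal/mol at ωB97M-V/def2-TZVP. Does a surrounding medium matter? At B3LYP-D3(BJ)/def2-SVP, in electronic energy, the SMD (solvation model based on density) continuum model of acetonitrile in place of the gas phase lowers the barrier, counted from the complex of the two partners, by 3.9 kcal/mol. Where does the step end? It closes with a reaction energy of -51.8 kcal/mol in electronic energy between the minima at the two ends of the path at ωB97M-V/def2-TZVP//B3LYP-D3(BJ)/def2-SVP in the gas phase.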